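A tert-butyl group and a nitro group sit on neighbouring carbons in this reactant: `CS[C:2](=[S:3])[O:9][C@@H:1](C(C)(C)C)[CH2:6][N+](=O)[O-]>>CS[C:2]([SH:3])=[O:9].CC(C)(C)/[CH:1]=[CH:6]\[N+](=O)[O-]`. As drawn, from left to right, this step is a Chugaev elimination.

C1 holds the oxygen O9, the tert-butyl group and one hydrogen, and it is a stereocentre as drawn. Its neighbour C6 carries the nitro group and two hydrogens, and H6 is one of those two. O9 links C1 to C2, the carbon of a thiocarbonyl group whose sulfur is S3; C2 also bears a methylthio group. On the right stand two separate molecules. One is `CS[C:2](=[O:9])[SH:3]`, in which C2 bears the methylthio group, a double bond to O9 and a thiol group made up of S3 and the former H6. The other is `CC(C)(C)/[CH:1]=[CH:6]\[N+](=O)[O-]`, a nitroalkene with the tert-butyl group on C1 and the nitro group on C6, drawn with those two groups cis across the double bond. The new bond is H6-S3: H6 passes from C6 to S3, and H6-C6 is lost. C1-O9 breaks. C6-C1 rises to a double bond, O9-C2 rises to a double bond, and C2-S3 drops to a single bond. At the transition state the reacting atoms form a ring of six atoms: H6, S3, C2, O9, C1 and C6.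

Electronic energies in the gas phase are used throughout; one set of geometries, optimised at B3LYP-D3(BJ)/def2-SVP, serves both levels; each reaction energy is taken between the separate, relaxed molecules of the two sides. At M06-2X/def2-TZVP this step's reaction energy is 19.5 kcal/mol; at ωB97M-V/def2-TZVP it is 18.6 kcal/mol; that is a shift of -0.9 kcal/mol. For this class (148 counted steps), shifts run from -1.5 kcal/mol to -0.3 kcal/mol in eight cases of ten, with a median of -0.8 kcal/mol; among those counted, this step lies inside that span. With a further step of this class in hand, the estimate of the reaction energy at ωB97M-V/def2-TZVP is the value at M06-2X/def2-TZVP less 0.8 kcal/mol, usually to within 0.7 kcal/mol (how far that span reaches from its median); what the margin covers is the shift's spread among the counted steps, not the error of either level. For this step the rule yields 19.5 kcal/mol less 0.8 kcal/mol, that is 18.7 kcal/mol; the value computed at ωB97M-V/def2-TZVP is 18.6 kcal/mol, 0.1 kcal/mol away, inside the margin.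

How often such an estimate holds was counted on some computed cases of the class; for further cases it may hold less often.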